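`C/[CH:9]=[CH:2]/[CH2:4][SiH2:6]c1cccc(C#N)c1`

The question is how high the barrier of this step stands and how the quoted number depends on the kind of energy and on the point from which it is counted.

The silicon atom Si6 carries two hydrogens and a benzene ring with a cyano group in the meta position, and it sits on the methylene carbon C4. C4 is bonded to C2, and C2 is joined by the double bond to C9, which bears a methyl group. The step as drawn is `C/[CH:9]=[CH:2]/[CH2:4][SiH2:6]c1cccc(C#N)c1>>C[C@@H:9]([CH:2]=[CH2:4])[SiH2:6]c1cccc(C#N)c1`. As drawn, from left to right, this step is a 1,3-silyl shift of an allylsilane. Si6-C9 forms and Si6-C4 breaks in the same step; C4-C2 rises to a double bond and C2-C9 drops to a single bond.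

How high is the saddle point between these two structures? Does its height move when the kind of energy changes? From which minimum does the count start?

Energies are given in electronic energy at ωB97M-V/def2-TZVP//B3LYP-D3(BJ)/def2-SVP in the gas phase and a barrier is counted from the reactant at its lowest located minimum, unless something else is named. On this basis the step has a 49.4 kcal/mol barrier in electronic energy above the reactant at its lowest located minimum at ωB97M-V/def2-TZVP//B3LYP-D3(BJ)/def2-SVP in the gas phase.

Zero-point energy is the first term to enter. The calculation then places a 48.1 kcal/mol barrier in electronic energy with zero-point energy above the reactant at its lowest located minimum at ωB97M-V/def2-TZVP//B3LYP-D3(BJ)/def2-SVP in the gas phase. The barrier, counted from the reactant at its lowest located minimum, falls by 1.3 kcal/mol when electronic energy with zero-point energy takes the place of electronic energy at B3LYP-D3(BJ)/def2-SVP in the gas phase.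

Enthalpy is the next kind of energy. Here the step shows a 47.8 kcal/mol barrier in enthalpy above the reactant at its lowest located minimum at ωB97M-V/def2-TZVP//B3LYP-D3(BJ)/def2-SVP in the gas phase. The barrier, counted from the reactant at its lowest located minimum, falls by 1.6 kcal/mol when enthalpy takes the place of electronic energy at B3LYP-D3(BJ)/def2-SVP in the gas phase.

Free energy comes next, and the step has a 48.9 kcal/mol barrier in free energy (harmonic, 1 atm) above the reactant at its lowest located minimum at ωB97M-V/def2-TZVP//B3LYP-D3(BJ)/def2-SVP in the gas phase. The barrier, counted from the reactant at its lowest located minimum, moves by 0.5 kcal/mol when free energy (harmonic, 1 atm) takes the place of electronic energy at B3LYP-D3(BJ)/def2-SVP in the gas phase: the two values count as about the same.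

The treatment of low modes after Grimme gives each vibration an entropy between that of a harmonic oscillator and that of a free rotor, closer to the rotor the softer the vibration, while zero-point energy and enthalpy stay harmonic. With this treatment the saddle point stands at a 48.5 kcal/mol barrier in free energy (low modes after Grimme, 1 atm) above the reactant at its lowest located minimum at ωB97M-V/def2-TZVP//B3LYP-D3(BJ)/def2-SVP in the gas phase.

The standard state is the last setting to change. The harmonic count then comes to a 48.9 kcal/mol barrier in free energy (harmonic, 1 M) above the reactant at its lowest located minimum at ωB97M-V/def2-TZVP//B3LYP-D3(BJ)/def2-SVP in the gas phase, and the count after Grimme to a 48.5 kcal/mol barrier in free energy (low modes after Grimme, 1 M) above the reactant at its lowest located minimum at ωB97M-V/def2-TZVP//B3LYP-D3(BJ)/def2-SVP in the gas phase.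

That leaves the starting point. One molecule enters the step as drawn, so there is no pair of partners and no complex to count from. Two zeros remain: the reactant at its lowest located minimum, used up to here, and the minimum reached by following the path back from the saddle point. The second zero gives a 49.4 kcal/mol barrier in electronic energy above the minimum at the reactant end of the path at ωB97M-V/def2-TZVP//B3LYP-D3(BJ)/def2-SVP in the gas phase.

Where does the step lead? Its product has silicon on C9 and the double bond at C4-C2. The step has a reaction energy of 4.5 kcal/mol in electronic energy between the minima at the two ends of the path at B3LYP-D3(BJ)/def2-SVP in the gas phase. The step has a reaction energy of 3.7 kcal/mol in electronic energy between the minima at the two ends of the path at ωB97M-V/def2-TZVP//B3LYP-D3(BJ)/def2-SVP in the gas phase.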